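`Clc1ccc([C:1]([CH:6]=[C:9]=[O:5])=[O:8])cc1.FC(F)(F)[CH:4]=[O:3]`

Which bonds change when this alpha-oxoketene meets this aldehyde, and what barrier does the step carry? The ketone carbon C1 bears a para-chlorophenyl ring and the oxygen O8; next to it stands the ketene unit, with C6 carrying one hydrogen and C9 carrying O5; the aldehyde carbon C4 bears a trifluoromethyl group, one hydrogen and the oxygen O3: `Clc1ccc([C:1]([CH:6]=[C:9]=[O:5])=[O:8])cc1.FC(F)(F)[CH:4]=[O:3]>>FC(F)(F)[C@@H:4]1[O:8][C:1](c2ccc(Cl)cc2)=[CH:6][C:9](=[O:5])[O:3]1`. The step drawn here, read from left to right, is a [4+2] cycloaddition of an alpha-oxoketene with a carbonyl compound to a 1,3-dioxin-4-one.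

The oxoketene supplies a chain of four atoms: O8, C1, C6 and C9. The aldehyde supplies the other two atoms, C4 and O3. Two bonds form. O8-C4 is a new bond from the ketone oxygen to the aldehyde carbon. C9-O3 is a new bond from the central ketene carbon to the aldehyde oxygen. The drawn structures show no bond breaking outright, and four bonds of the drawing change their order. C4-O3 drops to a single bond. O8-C1 drops to a single bond. C6-C9 drops to a single bond. C1-C6 rises to a double bond. The para-chlorophenyl ring and the trifluoromethyl group stand outside these changes, each attached by a bond that stays as drawn.

New in the product is a six-membered ring holding two oxygens and one carbon-carbon double bond. C4 now bears two ring oxygens, the trifluoromethyl group and one hydrogen, and it is drawn as a stereocentre. C9 is now the carbonyl carbon of an ester group, with O5 as its carbonyl oxygen and O3 as its ring oxygen.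

Geometries from B3LYP-D3(BJ)/def2-SVP; on them electronic energies in the gas phase, barriers from the complex of the two partners. A complex of the two molecules lies 10.0 kcal/mol below them at B3LYP-D3(BJ)/def2-SVP, and the saddle point 3.3 kcal/mol below them: counted from the separated molecules the barrier would be negative, so the barriers here count from the complex. The depth of the complex is no sharp number here: in a double-zeta basis close partners borrow each other's basis functions, and that lowers both the complex and the transition state by a few kcal/mol against the separated molecules. +3.2 kcal/mol: by so much this step's barrier moves from B3LYP-D3(BJ)/def2-SVP, 6.7 kcal/mol, to ωB97M-V/def2-TZVP, 9.9 kcal/mol. For that change the class's median is +3.2 kcal/mol over 248 steps computed alike; eight of ten lie between +2.1 kcal/mol and +3.8 kcal/mol; this step lies inside that span. Add the class's median to a barrier at B3LYP-D3(BJ)/def2-SVP: in eight of ten or more of these steps the sum lay within 1.1 kcal/mol of the barrier at ωB97M-V/def2-TZVP; on a next step of the class allow for as much. On this step itself 6.7 kcal/mol with the median added gives 9.9 kcal/mol, 0.0 kcal/mol from the 9.9 kcal/mol at ωB97M-V/def2-TZVP: within that allowance; taken as it is, the barrier at B3LYP-D3(BJ)/def2-SVP misses that at ωB97M-V/def2-TZVP by 3.2 kcal/mol; this step is one of the 248 steps counted.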